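`C[C@@H:2]1[CH:9]=[C:5](c2ccccn2)[CH2:1][S:7]1(=O)=O>>C/[CH:2]=[CH:9]/[C:5](c1ccccn1)=[CH2:1].O=[S:7]=O`

`C[C@H:2]1[CH:9]=[C:5](C2CCC2)[CH2:1][S:7]1(=O)=O>>C/[CH:2]=[CH:9]/[C:5](C1CCC1)=[CH2:1].O=[S:7]=O`

Read from left to right, both reactions drawn here are of one class: each is a cheletropic loss of sulfur dioxide from a 3-sulfolene to a diene.

The two reactions differ in one group, the group on C5: the 2-pyridyl member bears a 2-pyridyl group there, the cyclobutyl member a cyclobutyl group. The 2-pyridyl group is a six-membered ring holding one nitrogen atom, joined through the carbon beside that nitrogen; the cyclobutyl group is a saturated four-membered carbon ring. Each reactant is a five-membered ring of four carbon atoms and one sulfur atom, and that sulfur carries two oxygen atoms. The ring runs from S7 through C2, C9, C5 and C1 back to S7, with a methyl group on C2 and a double bond between C9 and C5. In both reactions C2-S7 and C1-S7 break, and no bond forms between atoms that were apart. C2-C9 rises to a double bond, C5-C1 rises to a double bond, and C9-C5 drops to a single bond. The changed group stands on C5, an atom of neither breaking bond, directly next to C1, which loses S7. The products of each member are sulfur dioxide and an open-chain diene with double bonds at C2-C9 and C5-C1, the methyl group still on C2 and the changed group still on C5.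

The two barriers have one kind of zero: the reactant at its lowest located minimum; which barrier is the lower is said only for gaps over 1.0 kcal/mol; both levels are asked on one set of geometries, optimised at B3LYP-D3(BJ)/def2-SVP; all barriers here are electronic energies in the gas phase. For the 2-pyridyl member the barrier at B3LYP-D3(BJ)/def2-SVP is 19.8 kcal/mol, for the cyclobutyl member it is 19.7 kcal/mol; the gap, 0.1 kcal/mol, is too close to call. The barriers at B3LYP-D3(BJ)/def2-TZVP are 23.7 kcal/mol for the 2-pyridyl member and 25.0 kcal/mol for the cyclobutyl member: the two lie 1.3 kcal/mol apart, and the 2-pyridyl member has the lower barrier. Between B3LYP-D3(BJ)/def2-SVP and B3LYP-D3(BJ)/def2-TZVP the two barriers move by +3.9 kcal/mol (the 2-pyridyl member) and +5.3 kcal/mol (the cyclobutyl member): the gap (the cyclobutyl member's barrier less the 2-pyridyl member's) goes from -0.1 kcal/mol to +1.3 kcal/mol and so moves by 1.4 kcal/mol. Across 397 counted pairs of 293 reactions in this class, the sizes of the moves have these medians: 5.1 kcal/mol for a barrier, 0.5 kcal/mol for a gap; for eight of ten gaps the move is 1.2 kcal/mol or less; of the 225 pairs whose gap is called at B3LYP-D3(BJ)/def2-SVP, the order is kept at B3LYP-D3(BJ)/def2-TZVP by 183, turned round by none and too close to call for 42; this pair is one of those counted. For a further pair of this class, the gap at B3LYP-D3(BJ)/def2-TZVP is usually found within 1.2 kcal/mol of the gap at B3LYP-D3(BJ)/def2-SVP; against a gap's 0.5 kcal/mol, a barrier's own median move is 5.1 kcal/mol: twice as much or more; the 1.2 kcal/mol comes from the spread of the gaps' moves and holds nothing of the error of either level. This pair's gap moves by 1.4 kcal/mol, beyond the 1.2 kcal/mol that eight of ten keep; too close to call at B3LYP-D3(BJ)/def2-SVP, the pair's order is called at B3LYP-D3(BJ)/def2-TZVP: the 2-pyridyl member has the lower barrier.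

How often such an estimate holds was counted on some computed cases of the class; for further cases it may hold less often.

The barriers are better taken from ωB97M-V/def2-TZVP, which on the same geometries gives 33.6 kcal/mol for the 2-pyridyl member and 34.5 kcal/mol for the cyclobutyl member.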